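What happens to this sulfur ring when it opens, and how high is the barrier?

In the reaction as drawn, `CO[C:5]1=[CH:4][S:2][C@H:1]1C>>CO/[C:5]([CH:4]=[S:2])=[CH:1]\C`, a methoxy group sits on C5, a methyl group and a hydrogen sit on C1, and C4 carries a single hydrogen. As drawn, from left to right, this step is a four-electron ring opening of a 2H-thiete. The reactant is a four-membered ring of three carbons and one sulfur. Its double bond joins C4 and C5, and C1 is a stereocentre. The ring opens at sulfur: S2-C1 breaks. In the open chain that results, S2-C4 rises to a double bond, which leaves sulfur at the end of the chain, attached to C4 alone. C5-C1 rises to a double bond, which joins the carbon bearing the methoxy group to the carbon bearing the methyl group and hydrogen. C4-C5 drops to a single bond.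

Harmonic frequencies, geometries and energies all come from B3LYP-D3(BJ)/def2-SVP; an ideal gas, 1 atm, 298.15 K; both barriers are heights above the reactant at its lowest located minimum; throughout this class one molecule passes through the saddle point. A Gibbs free energy of activation adds to the electronic barrier the changes in zero-point energy, thermal enthalpy and, times minus the temperature, entropy. A barrier of 21.9 kcal/mol in free energy stands beside this step's electronic barrier of 23.8 kcal/mol: the correction is -1.9 kcal/mol. -0.5 kcal/mol is the entropy term by itself: translation and nearly all rotation of the single molecule carry through to the saddle point unchanged. A median correction of -1.2 kcal/mol comes from 106 counted steps of the class; the range -1.9 kcal/mol to -0.5 kcal/mol covers four of five; the step told here lies at the lower end of that range. The class's lesson for a further step: electronic barrier less 1.2 kcal/mol for the barrier in free energy; a margin of 0.7 kcal/mol covered at least four in five counted steps. 23.8 kcal/mol less 1.2 kcal/mol leaves 22.6 kcal/mol; computed: 21.9 kcal/mol; the gap, 0.7 kcal/mol, lies inside the margin.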